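Which bonds have to be made and broken in `CC(=O)OCc1ccc[c:9]([C:4](=O)[N:3]=[N+:1]=[N-:8])c1>>CC(=O)OCc1ccc[c:9]([N:3]=[C:4]=O)c1.[N:1]#[N:8]`, and where does this step stand in its class? As drawn, from left to right, this step is a Curtius rearrangement.

C9-N3 is the one bond that forms; C9-C4 and N3-N1 are the two that break. The left side is a single molecule, an acyl azide: a benzene ring whose carbon C9 carries the carbonyl carbon C4, while C4 bears a doubly bonded oxygen and the azide chain of N3, N1 and N8. In that chain, N3 is singly bonded to C4 and doubly bonded to N1. N1 carries a formal positive charge and is doubly bonded to N8, which carries a formal negative charge. Meta to C9 on the ring stands a methylene group, and its oxygen is the alkoxy oxygen of an acetate ester. The right side has two molecules. One is an aryl isocyanate, in which the ring carbon C9 is bonded to N3, and C4 lies between N3 and the oxygen. The other is dinitrogen, made of N1 and N8, with no formal charge on either atom. C4-N3 rises to a double bond, and N1-N8 rises to a triple bond. On the ring, C9 has N3 as its substituent in the place of C4. At N3, the partner beside C4 is N1 on the left side and C9 on the right side.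

Both levels are run on one set of geometries, from B3LYP-D3(BJ)/def2-SVP; the energies are electronic, in the gas phase; reaction energies are differences between the separate, relaxed molecules of the two sides. The reaction energy of this step is -44.0 kcal/mol at B3LYP-D3(BJ)/def2-SVP, -52.9 kcal/mol at ωB97M-V/def2-TZVP: the reaction energy shifts by -8.9 kcal/mol. Over 224 counted steps of this class, the shift has its median at -9.1 kcal/mol; -9.6 kcal/mol to -8.6 kcal/mol holds eight of ten; this step is among those counted and lies inside that span. With a further step of this class in hand, the reaction energy at ωB97M-V/def2-TZVP is estimated as the one at B3LYP-D3(BJ)/def2-SVP less 9.1 kcal/mol; 0.5 kcal/mol is the margin (how far that span reaches from its median); the margin tells how well the one level can stand in for the other in this class, not how accurate either is. For this step the rule yields -44.0 kcal/mol less 9.1 kcal/mol, that is -53.1 kcal/mol; the value computed at ωB97M-V/def2-TZVP is -52.9 kcal/mol, a gap of 0.2 kcal/mol, inside the margin.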